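`CC(=O)O/[CH:2]=[CH:9]/[CH:8]=[CH:7]/C.C/[CH:4]=[CH:6]/[N+](=O)[O-]`

Two bonds have to be made: C7-C6 forms and C2-C4 forms. No bond breaks outright. I write the whole step down so that I can keep the labels straight: `CC(=O)O/[CH:2]=[CH:9]/[CH:8]=[CH:7]/C.C/[CH:4]=[CH:6]/[N+](=O)[O-]>>CC(=O)O[C@@H:2]1[CH:9]=[CH:8][C@H:7](C)[C@@H:6]([N+](=O)[O-])[C@@H:4]1C`.

I start with the four-carbon chain of `CC(=O)O/[CH:2]=[CH:9]/[CH:8]=[CH:7]/C`. It runs C2, C9, C8, C7. C2 bears the acetoxy group and C7 bears a methyl group. The other molecule is `C/[CH:4]=[CH:6]/[N+](=O)[O-]`. There C6 bears the nitro group and C4 bears a methyl group.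

Now I pair the ends. C7 joins C6. C2 joins C4. That puts the nitro carbon beside the methyl-bearing end of the chain, and the acetoxy carbon beside C4.

Next, the double bonds. C7-C8 drops to a single bond. C9-C2 drops to a single bond. C6-C4 drops to a single bond. C8-C9 rises to a double bond. I check this against the product `CC(=O)O[C@@H]1C=C[C@H](C)[C@@H]([N+](=O)[O-])[C@@H]1C`, and the drawing has one double bond left in its carbon ring, between the two unsubstituted positions.

At the saddle point the reacting atoms form a ring of six atoms, and its shape is exo. This saddle point and the minima on both sides were optimised at B3LYP-D3(BJ)/def2-SVP. Every other level is a single point on those geometries.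

What is open now? How high is the barrier at the level of the geometries? What do the other four levels give for it? How far does each of them stand from the starting level, and in which direction?

I need a convention before any energy: barriers are counted from the separated molecules; unless something else is named they are given in electronic energy, in the gas phase, at B3LYP-D3(BJ)/def2-SVP.

I take the barriers as one set, and the barrier in electronic energy above the separated molecules in the gas phase, always with the saddle point and the minima on both sides as optimised at B3LYP-D3(BJ)/def2-SVP, comes to 8.0 kcal/mol at B3LYP-D3(BJ)/def2-SVP, 13.8 kcal/mol at B3LYP-D3(BJ)/def2-TZVP, 10.1 kcal/mol at M06-2X/6-31G(d), 15.0 kcal/mol at M06-2X/def2-TZVP and 6.5 kcal/mol at PBE0-D3(BJ)/def2-SVP.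

Now the shifts, one level after another, in that same order. I begin with the same functional name and the other basis set: set against B3LYP-D3(BJ)/def2-SVP, B3LYP-D3(BJ)/def2-TZVP//B3LYP-D3(BJ)/def2-SVP raises the barrier, counted from the separated molecules, by 5.8 kcal/mol, both in electronic energy in the gas phase.

I move on to the next functional name, with its own pair of basis sets. For one of the pair, set against B3LYP-D3(BJ)/def2-SVP, M06-2X/6-31G(d)//B3LYP-D3(BJ)/def2-SVP raises the barrier, counted from the separated molecules, by 2.1 kcal/mol, both in electronic energy in the gas phase. For the other, set against B3LYP-D3(BJ)/def2-SVP, M06-2X/def2-TZVP//B3LYP-D3(BJ)/def2-SVP raises the barrier, counted from the separated molecules, by 7.0 kcal/mol, both in electronic energy in the gas phase.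

One level remains, and set against B3LYP-D3(BJ)/def2-SVP, PBE0-D3(BJ)/def2-SVP//B3LYP-D3(BJ)/def2-SVP lowers the barrier, counted from the separated molecules, by 1.4 kcal/mol, both in electronic energy in the gas phase.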